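The question is what this step does to the bonds of the ring, and how high its barrier is. Read off the structures in `C[C:3]1=[C:2](c2ccc(Br)cc2)[CH2:6][CH:7]=[CH:5][CH2:4]1>>C[c:3]1[c:2](-c2ccc(Br)cc2)[cH:6][cH:7][cH:5][cH:4]1.[H][H]`, a methyl group sits on C3 and a para-bromophenyl group on C2, and these two carbons stand next to the reacting methylene carbons: C3 is bonded to C4, and C2 to C6.

The step drawn here, read from left to right, is a loss of dihydrogen from a cyclohexa-1,4-diene to an arene.

The reactant `C[C:3]1=[C:2](c2ccc(Br)cc2)[CH2:6][CH:7]=[CH:5][CH2:4]1` is a six-membered carbon ring, and its atoms run in the sequence C2, C3, C4, C5, C7, C6. It holds two double bonds, C2-C3 and C5-C7. The methylene carbons C4 and C6 separate these two double bonds and stand opposite each other in the ring, with two carbons between them on either side. C5 and C7 each bear one hydrogen atom and no other group. C4 and C6 each bear two hydrogen atoms, and of these H4 on C4 and H6 on C6 are the two that leave. The bond from C2 to the bromophenyl ring and the bond from C3 to the methyl carbon stay single, and the bromine atom stays on its phenyl ring.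

Two carbon-hydrogen bonds break, H6-C6 and C4-H4. One bond forms, H6-H4, and it joins two hydrogen atoms that come from ring atoms with no bond between them. This bond makes the second product, dihydrogen, `[H][H]`. Within the ring, the four bonds drawn single at the methylene carbons, C6-C2, C6-C7, C3-C4 and C4-C5, gain double-bond character. The two drawn double bonds, C2-C3 and C5-C7, lose double-bond character.

The product `C[c:3]1[cH:4][cH:5][cH:7][cH:6][c:2]1-c1ccc(Br)cc1` holds a new arene ring of six carbons, in which C4, C5, C6 and C7 each bear one hydrogen atom, C3 bears the methyl group and C2 bears the para-bromophenyl group.

Counted from the reactant at its lowest located minimum; in this class one molecule passes through the saddle point; all at B3LYP-D3(BJ)/def2-SVP, geometries and harmonic frequencies too, as an ideal gas at 298.15 K and 1 atm. The Gibbs free energy of activation is the electronic barrier plus the changes in zero-point energy and thermal enthalpy, plus the entropy term, which is minus the temperature times the change in entropy. A correction of -3.5 kcal/mol leads from 45.2 kcal/mol in electronic energy to 41.7 kcal/mol in free energy. Four in five of 74 counted reactions of the class show a correction from -4.3 kcal/mol to -3.5 kcal/mol, median -4.0 kcal/mol; here it lies at the upper end of that range. Among these reactions a correction of -4.0 kcal/mol brought the electronic barrier to the one in free energy, within a margin of 0.5 kcal/mol, in at least four cases in five. 45.2 kcal/mol less 4.0 kcal/mol leaves 41.2 kcal/mol; computed: 41.7 kcal/mol; the gap, 0.5 kcal/mol, lies inside the margin.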